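Reading the reacting atoms off `[CH2:4]=[CH:6][CH:3]=[CH2:5].C1CC[C:1](=[S:8])CC1>>C1CC[C:1]2(CC1)[CH2:4][CH:6]=[CH:3][CH2:5][S:8]2`, each end of the butadiene, C4 and C5, is a bare methylene carbon with two hydrogens on it, and the thione carbon C1 sits in a cyclohexane ring, flanked by two ring methylene groups and double-bonded to sulfur S8.

As drawn, from left to right, this step is a hetero-Diels-Alder reaction of a diene with a thiocarbonyl compound.

The diene is an open chain of four carbons, with double bonds C4-C6 and C3-C5 joined by the single bond C6-C3. The other molecule is cyclohexanethione, a six-membered carbon ring with S8 on C1. Two bonds form: C4-C1 and C5-S8. C1-S8 drops to a single bond, C4-C6 and C3-C5 each drop to a single bond, and C6-C3 rises to a double bond. New in the product is a six-membered ring of C1, C4, C6, C3, C5 and S8, with sulfur as its one heteroatom. C1 is now a spiro carbon shared with the cyclohexane ring, bearing S8, C4 and the two ring methylene groups, and S8 has a single bond to each of C1 and C5.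

Both barriers are electronic energies in the gas phase, counted from the separated molecules, on geometries from B3LYP-D3(BJ)/def2-SVP.

The barrier of this step: 18.2 kcal/mol at B3LYP/def2-SVP; 7.7 kcal/mol at B3LYP-D3(BJ)/def2-SVP; the move, -10.5 kcal/mol.

Computed alike, 148 steps of its class show a median move of -12.4 kcal/mol; between -14.7 kcal/mol and -9.6 kcal/mol fall eight of ten moves: this step lies inside that span.

On a next step computed alike the B3LYP/def2-SVP barrier and the class's median together estimate the barrier that B3LYP-D3(BJ)/def2-SVP would give, allowance 2.8 kcal/mol: eight of ten or more of the steps counted came within the allowance.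

By themselves this step's two barriers differ by 10.5 kcal/mol; counting the median in, the sum is 5.8 kcal/mol, the distance 1.9 kcal/mol: within the allowance.

The 148 steps counted include this step.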